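Start with the groups that sit on and next to the reacting atoms in this reaction: `C/[N:2]=[C:4](\c1cccc(C#N)c1)[O:3][C:9](C)=O>>C[N:2]([C:4](c1cccc(C#N)c1)=[O:3])[C:9](C)=O`. The step drawn here, read from left to right, is a Mumm rearrangement.

What do you find at N2 on the left? A methyl group, and a double bond to C4. C4 carries two further partners: O3 and a benzene ring, whose cyano group stands meta to C4. O3 links C4 to C9, and C9 is the carbonyl carbon of an acetyl group, with its own doubly bonded oxygen and a methyl group. What is this molecule, then? An isoimide: an imine nitrogen and an acyloxy oxygen share one carbon, C4. Neither N2 nor O3 bears a hydrogen or a formal charge.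

And on the right? An imide. N2 holds three carbons here: its methyl group, C4 and C9. C4 is the carbonyl carbon of a cyanobenzoyl group, and C9 is the carbonyl carbon of the acetyl group, with both carbonyl groups on N2.

Which bonds change? The new bond is N2-C9, and O3-C9 is lost. O3 and N2 are both bonded to C4, so C9 passes from one neighbour of C4 to the other. C4-O3 rises to a double bond, which leaves O3 as a carbonyl oxygen bonded to C4 alone. C4-N2 drops to a single bond.

The geometries come from B3LYP-D3(BJ)/def2-SVP and stay the same at both levels; the energies are electronic, in the gas phase; reaction energies are differences between the reactant and the product, each at its lowest located minimum. At B3LYP-D3(BJ)/def2-SVP this step's reaction energy is -18.3 kcal/mol; at ωB97M-V/def2-TZVP it is -15.4 kcal/mol; the shift is +2.9 kcal/mol. In this class, with 147 steps counted, the shift has its median at +2.3 kcal/mol; +1.5 kcal/mol to +3.1 kcal/mol holds eight of ten; among those counted, this step lies inside that span. As to a further step of the class, the estimate of the reaction energy at ωB97M-V/def2-TZVP is the value at B3LYP-D3(BJ)/def2-SVP plus 2.3 kcal/mol, usually to within 0.8 kcal/mol (how far that span reaches from its median); such a margin covers the move from one level to the other and says nothing of the error left at the second. On this step: -18.3 kcal/mol plus 2.3 kcal/mol gives -16.0 kcal/mol; the calculation at ωB97M-V/def2-TZVP has -15.4 kcal/mol; the two values lie 0.6 kcal/mol apart, inside the margin.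

How often such an estimate holds was counted on some computed cases of the class; for further cases it may hold less often.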